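The forecaster could see two structures and the list of bonds that change; it could see no energy, no length and no geometry of the saddle point. The reaction as drawn is `C[Si:9](C)(C)[N:4]1CC[C:8]1=[O:2]>>C[Si:9](C)(C)[O:2][C:8]1=[N:4]CC1`.

As drawn, from left to right, this step is a 1,3-shift of a silyl group from nitrogen to oxygen.

What can anyone read off this drawing? On the left, Si9 carries three methyl groups and sits on the ring nitrogen N4, and C8, next to N4, bears the carbonyl oxygen O2. On the right, Si9 sits on O2 and C8 is doubly bonded to N4. Both sides hold a ring of four atoms. Si9-O2 forms and Si9-N4 breaks, N4-C8 rises to a double bond, and C8-O2 drops to a single bond. What has to be known, then? The height of the barrier, the two silicon distances at the saddle point, and where along the path that saddle point lies.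

The forecaster pictured a four-centre transition state with Si9 bridging N4 and O2. It reasoned that the product would carry a carbon-nitrogen double bond inside the small ring and would give up the amide stabilisation. It thought the gain from the stronger silicon-oxygen bond would fall short of that loss. The forecaster concluded that the step would be endothermic and that the transition state would be late. The forecaster inferred its barrier from the four-centre shape, the rigid ring and that endothermic drive. The forecaster expected Si9-N4 to be stretched past its normal length, and it expected Si9-O2 to be fairly short yet longer than a formed bond.

Before any height can be weighed, its terms need stating: barriers are counted from the reactant at its lowest located minimum; unless something else is named they are given in electronic energy, in the gas phase, at ωB97M-V/def2-TZVP//B3LYP-D3(BJ)/def2-SVP. What does the step cost from end to end? The calculation arrives at a reaction energy of 8.2 kcal/mol in electronic energy between the separate, relaxed molecules of the two sides at ωB97M-V/def2-TZVP//B3LYP-D3(BJ)/def2-SVP in the gas phase.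

Is there a genuine saddle point between the two ends? The optimised structure has a single imaginary frequency of 268i cm-1, and the path has a single stage.

Does a surrounding medium matter for the height? Going from the gas phase to the SMD (solvation model based on density) continuum model of acetonitrile at B3LYP-D3(BJ)/def2-SVP, in electronic energy, raises the barrier, counted from the reactant at its lowest located minimum, by 1.4 kcal/mol. Going from the gas phase to the SMD (solvation model based on density) continuum model of toluene at B3LYP-D3(BJ)/def2-SVP, in electronic energy, moves the barrier, counted from the reactant at its lowest located minimum, by 0.9 kcal/mol, which counts as about the same.

How high is the barrier, and how much hangs on the method? The barrier in electronic energy above the reactant at its lowest located minimum in the gas phase, always with the saddle point and the minima on both sides as optimised at B3LYP-D3(BJ)/def2-SVP, comes to 38.8 kcal/mol at B3LYP-D3(BJ)/def2-SVP, 37.6 kcal/mol at PBE0-D3(BJ)/def2-SVP, 36.6 kcal/mol at PBE0-D3(BJ)/def2-TZVP, 39.2 kcal/mol at ωB97X-D/def2-SVP and 34.9 kcal/mol at ωB97M-V/def2-TZVP. The blind forecast of 29.0 kcal/mol for the barrier in electronic energy above the reactant at its lowest located minimum at ωB97M-V/def2-TZVP//B3LYP-D3(BJ)/def2-SVP in the gas phase came out 5.9 kcal/mol too low.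

Now the geometry, beginning with the bond that has to break. The computed path has Si9-N4 measuring 1.78 Å at the reactant end of the path and Si9-N4 measuring 2.16 Å at the transition state. The forecast of 2.12 Å for Si9-N4 came out 0.04 Å too short, which counts as a hit.

And the bond that has to form? The saddle point has Si9-O2 measuring 2.06 Å. The forecast of 1.96 Å for Si9-O2 came out 0.10 Å too short, which counts as a hit. The path ends with Si9-O2 measuring 1.73 Å at the product end of the path.

Distances alone leave open how far each bond has come, and a measure is needed for that. By bond order is meant the Wiberg bond order in the IAO basis, by charge the IAO charge, at B3LYP-D3(BJ)/def2-SVP. What do the two heteroatoms carry along the way? O2 has -0.46 e on O2 at the reactant end of the path, set against -0.51 e on O2 at the transition state. N4 has -0.47 e on N4 at the reactant end of the path, set against -0.42 e on N4 at the transition state. Silicon has 1.20 e on Si9 at the reactant end of the path, set against 1.20 e on Si9 at the transition state.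

Where, finally, does the saddle point lie? The structure carries a bond order of 0.37 for Si9-O2 and a bond order of 0.41 for Si9-N4. Inside the ring stands a bond order of 1.51 for N4-C8, and outside it a bond order of 1.36 for C8-O2. Si9-O2 has covered 54% of the way to its product bond order, and Si9-N4 has covered 49% of the way to its product bond order. The two forming and breaking bonds have made 51% of their change in bond order on average. The blind forecast that the transition state would be late does not hold: the saddle point is central.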